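Question: which bonds change in the step `[CH:9]#[N+:1][O-:7].CCOC(=O)[C:6]#[CH:2]>>CCOC(=O)[c:6]1[cH:9][n:1][o:7][cH:2]1`, how far along are they at the transition state, and how high is its barrier?

The ester group sits on C6, one end of the triple bond, and C2 at the other end bears a hydrogen. In the other molecule C9 bears a hydrogen and is joined by a triple bond to N1, which carries a formal positive charge, and N1 is joined to O7, which carries a formal negative charge. Partner A is `[CH:9]#[N+:1][O-:7]`, which bears N1, O7 and C9, and partner B is `[CH:2]#[C:6]C(=O)OCC`, which bears C2 and C6. The step drawn here, read from left to right, is a 1,3-dipolar cycloaddition of a nitrile oxide to an alkyne. The product is a five-membered ring that keeps the ester group. Two bonds form, C9-C6 and O7-C2. C9 and C6 become neighbours in the ring, and so do O7 and C2, with N1 between C9 and O7.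

The forecaster reasoned that the ester group drew electron density out of the triple bond. It thought that the filled orbital of the dipole would feed the empty orbital of the alkyne, with the largest coefficients on C9 and C2, but it was mistaken about C9, as that orbital of a nitrile oxide is largest on the oxygen. From that mistaken premise the forecaster concluded that the pairing of C9 with C6 and O7 with C2 would not match the coefficients. The forecaster judged that a small dipole and an activated alkyne should add easily, while the supposed mismatch should cost some extra barrier. It mistook the carbon end of the dipole for the better nucleophile, which in a nitrile oxide is the oxygen, and reasoned that carbon-carbon bonding developed better at long range, so C9-C6 should be further along than O7-C2.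

Now to the forming bonds themselves. The optimised structure has 2.22 Å for C9-C6 and 2.34 Å for O7-C2 at the transition state. The ring in the product has C9-C6 at 1.43 Å at the product end of the path and O7-C2 at 1.33 Å. The blind forecast of 2.20 Å for C9-C6 at the transition state was 0.02 Å too short, which counts as a hit. The forecast of 2.31 Å for O7-C2 was 0.03 Å too short, which counts as a hit.

To say how far each bond has come, by bond order is meant the Wiberg bond order in the IAO basis, by charge the IAO charge, at B3LYP-D3(BJ)/def2-SVP. The transition state shows C9-C6 with a bond order of 0.26 at the transition state and O7-C2 with a bond order of 0.21. The blind forecast that C9-C6 would be further along than O7-C2 at the transition state does not hold: C9-C6 and O7-C2 are about equally far along at the transition state. The two forming bonds have made 19% of their change in bond order on average at the transition state, and the transition state is early. Among the bonds present in the reactants, the transition state has N1-O7 with a bond order of 1.44 at the transition state, C9-N1 with a bond order of 2.19 and C6-C2 with a bond order of 2.57. The path has a single stage.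

How high is the barrier? The setting, unless another is named: electronic energy, ωB97M-V/def2-TZVP//B3LYP-D3(BJ)/def2-SVP, the gas phase, with a barrier measured from the complex of the two partners. The calculation arrives at a barrier that comes to 16.9 kcal/mol in electronic energy above the complex of the two partners at ωB97M-V/def2-TZVP//B3LYP-D3(BJ)/def2-SVP in the gas phase. The blind forecast of 12.5 kcal/mol for the barrier in electronic energy above the complex of the two partners at ωB97M-V/def2-TZVP//B3LYP-D3(BJ)/def2-SVP in the gas phase was 4.4 kcal/mol too low. What does it cost to bend each partner into shape? The 15.8 kcal/mol of electronic energy to distort partner A, the 6.2 kcal/mol of electronic energy to distort partner B and the electronic interaction energy of -12.5 kcal/mol between them add up to the barrier of 9.5 kcal/mol in electronic energy above the separated molecules at B3LYP-D3(BJ)/def2-SVP in the gas phase. Where does the step end? The path closes with a -87.4 kcal/mol reaction energy in electronic energy between the minima at the two ends of the path at ωB97M-V/def2-TZVP//B3LYP-D3(BJ)/def2-SVP in the gas phase.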